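`C[c:1]1[n:5][cH:9][n:2](N)[n:8]1`

A: Start with the bonds. N2-C9 breaks, and that is the one bond of the drawn ring that is lost. Nothing new forms. The reactant is `C[c:1]1[n:5][cH:9][n:2](N)[n:8]1`, a five-membered ring with a methyl group on C1 and an amino group on N2.

B: And once that bond is gone the ring is a chain. What does the chain look like?

A: The product is `C[C:1](=[N+:5]=[CH-:9])/[N:8]=[N:2]/N`. C9 ends up as a terminal carbon with a formal negative charge, joined only to N5, which carries the formal positive charge. N5 is drawn with double bonds to both C9 and C1. On the other side, C1 is singly bonded to N8, and N8 is doubly bonded to N2, which still holds the amino group.

B: So one sigma bond opens and the remaining ring bonds are redrawn around it. What is the shape of the transition state?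

A: The reacting atoms form a ring of five atoms there: C1, N5, C9, N2 and N8.

B: The drawn product separates formal charges that the reactant lacks. How high is the climb, then, and how does the number move when the level is changed on the same set of optimised structures?

A: The convention comes before any energy: barriers are counted from the minimum at the reactant end of the path; unless something else is named they are given in electronic energy, in the gas phase, at B3LYP-D3(BJ)/def2-SVP. The saddle point and the minima on both sides were optimised there, and every other level is a single point on those structures.

B: Fine. The barriers, one level after another?

A: For this ring opening, the barrier in electronic energy above the minimum at the reactant end of the path in the gas phase, always with the saddle point and the minima on both sides as optimised at B3LYP-D3(BJ)/def2-SVP, comes to 65.8 kcal/mol at B3LYP-D3(BJ)/def2-SVP, 65.7 kcal/mol at B3LYP/def2-SVP, 74.6 kcal/mol at M06-2X/def2-TZVP and 74.5 kcal/mol at ωB97M-V/def2-TZVP.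

B: And the energy of the open chain against the ring? Begin with the geometry's own level.

A: The calculation finds a reaction energy in electronic energy between the minima at the two ends of the path at B3LYP-D3(BJ)/def2-SVP in the gas phase that comes to 64.0 kcal/mol. Leaving the dispersion term out gives a reaction energy in electronic energy between the minima at the two ends of the path at B3LYP/def2-SVP//B3LYP-D3(BJ)/def2-SVP in the gas phase that comes to 63.6 kcal/mol.

B: And the two levels with the other basis set?

A: One of them yields a reaction energy in electronic energy between the minima at the two ends of the path at M06-2X/def2-TZVP//B3LYP-D3(BJ)/def2-SVP in the gas phase that comes to 71.5 kcal/mol. The other comes out with a reaction energy in electronic energy between the minima at the two ends of the path at ωB97M-V/def2-TZVP//B3LYP-D3(BJ)/def2-SVP in the gas phase that comes to 72.9 kcal/mol.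

B: Back to the barrier. What does the dispersion term itself do to it?

A: Here, at B3LYP-D3(BJ)/def2-SVP, in electronic energy, the D3(BJ) dispersion term moves the barrier, counted from the minimum at the reactant end of the path, by 0.0 kcal/mol, which counts as about the same.

B: Then the shifts against the geometry's own level, in the same order as before?

A: For the saddle point of this opening, going from B3LYP-D3(BJ)/def2-SVP to M06-2X/def2-TZVP//B3LYP-D3(BJ)/def2-SVP, in electronic energy in the gas phase, raises the barrier, counted from the minimum at the reactant end of the path, by 8.8 kcal/mol.

B: And the remaining level?

A: There, going from B3LYP-D3(BJ)/def2-SVP to ωB97M-V/def2-TZVP//B3LYP-D3(BJ)/def2-SVP, in electronic energy in the gas phase, raises the barrier, counted from the minimum at the reactant end of the path, by 8.7 kcal/mol.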